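The tert-butyl member is drawn as `CC(C)(C)[C:3]1=[C:7](Cl)[CH2:6][O:5][C:4](=O)[CH2:9]1>>CC(C)(C)[C:3]([C:7](Cl)=[CH2:6])=[CH2:9].O=[C:4]=[O:5]` and the 3-chlorophenyl member as `O=[C:4]1[CH2:9][C:3](c2cccc(Cl)c2)=[C:7](Cl)[CH2:6][O:5]1>>O=[C:4]=[O:5].Clc1cccc([C:3](=[CH2:9])[C:7](Cl)=[CH2:6])c1`. Read from left to right, both reactions drawn here are of one class: each is a retro-hetero-Diels-Alder loss of carbon dioxide from a 3,6-dihydro-2-pyranone to a diene.

The two structures differ at one position: C3 carries a tert-butyl group in the tert-butyl member and a 3-chlorophenyl group in the 3-chlorophenyl member. The rest of the two reactants is the same. Each reactant is a six-membered cyclic ester whose ring runs through C3, C7, C6, O5, C4 and C9 and back to C3. C4 is the carbonyl carbon of the ester, and O5 is the ring oxygen, joined to C4 and to the methylene carbon C6. A second methylene carbon, C9, links C4 to C3. The ring's double bond joins C3 and C7, and C7 carries a chlorine atom. In both reactions two ring bonds break, C9-C4 and C6-O5, and the ring comes apart. No new bond joins atoms that were unconnected in the reactant. Among the bonds that remain, C9-C3, C7-C6 and O5-C4 each rise to a double bond, and C3-C7 drops to a single bond. The varied group stays attached to C3. That atom keeps its three neighbours and stands next to C9, which loses its bond to C4. The products are carbon dioxide, built from C4, O5 and the carbonyl oxygen, and an open-chain diene with the carbon chain C9, C3, C7, C6, bearing chlorine on C7 and the varied group on C3.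

Gaps of 1.0 kcal/mol or less are left uncalled; the geometries come from B3LYP-D3(BJ)/def2-SVP for both kinds of energy, the harmonic frequencies from the same level; the level and the medium stay the same throughout: B3LYP-D3(BJ)/def2-SVP, in the gas phase; the two barriers have one kind of zero: the reactant at its lowest located minimum; zero-point-corrected means that the zero-point energy of the harmonic vibrations is added to the electronic energy. The tert-butyl member's barrier stands at 40.3 kcal/mol and the 3-chlorophenyl member's at 39.4 kcal/mol in electronic energy: 0.9 kcal/mol apart, and so too close to call. The barriers in the zero-point-corrected energy are 38.0 kcal/mol for the tert-butyl member and 36.9 kcal/mol for the 3-chlorophenyl member; the gap is 1.1 kcal/mol, and the lower barrier is the 3-chlorophenyl member's. Between electronic energy and the zero-point-corrected energy the two barriers move by -2.3 kcal/mol (the tert-butyl member) and -2.5 kcal/mol (the 3-chlorophenyl member): the gap (the 3-chlorophenyl member's barrier less the tert-butyl member's) goes from -0.9 kcal/mol to -1.1 kcal/mol and so moves by 0.2 kcal/mol. Taking the counted pairs of the class together, 387 pairs of 306 reactions, a barrier's move has a median size of 2.5 kcal/mol, a gap's move one of 0.1 kcal/mol, and eight of ten gaps move by no more than 0.4 kcal/mol; the order that is called in electronic energy, in 267 pairs, stands in the zero-point-corrected energy in 257, is turned round in none and is too close to call in 10; this pair is among those counted. When a further pair of the class is taken up, the gap in the zero-point-corrected energy is usually found within 0.4 kcal/mol of the gap in electronic energy; against a gap's 0.1 kcal/mol, a barrier's own median move is 2.5 kcal/mol: twice as much or more; what is counted is how the change of the kind of energy carries through a pair, not the error of the harmonic treatment. The gap of this pair moves by 0.2 kcal/mol, which lies within the 0.4 kcal/mol of eight in ten; the order of the two is too close to call in electronic energy and called in the zero-point-corrected energy, with the 3-chlorophenyl member the lower.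

How often such an estimate holds was counted on some computed cases of the class; for further cases it may hold less often.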